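Look at what is drawn: `C/[CH:8]=[CH:7]/[CH:4]=[CH2:1].c1coc([CH:5]=[S:6])n1>>C[C@@H:8]1[CH:7]=[CH:4][CH2:1][S:6][C@@H:5]1c1ncco1`. A methyl group sits on C8, at one end of the diene, and C1 at the other end is a plain methylene end. C5 carries the oxazole ring and one hydrogen, and S6 is bonded to C5 alone.

The step drawn here, read from left to right, is a hetero-Diels-Alder reaction of a diene with a thiocarbonyl compound.

What has to change? Two bonds form, C8-C5 and C1-S6, and a six-membered ring closes. In the same step C5-S6, C8-C7 and C4-C1 each drop to a single bond, and C7-C4 rises to a double bond. The saddle point in this case is endo, with a ring of six reacting atoms.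

How high is the barrier of this step? And when somebody quotes you a barrier, what kind of energy are you hearing?

Begin with the convention: energies are given in electronic energy at ωB97M-V/def2-TZVP//B3LYP-D3(BJ)/def2-SVP in the gas phase and a barrier is counted from the separated molecules, unless something else is named. On this convention the step has a 6.2 kcal/mol barrier at ωB97M-V/def2-TZVP//B3LYP-D3(BJ)/def2-SVP in the gas phase, in electronic energy, above the separated molecules.

Now go through the kinds of energy one at a time. What happens once the vibrations enter? The step then carries a 7.8 kcal/mol barrier at ωB97M-V/def2-TZVP//B3LYP-D3(BJ)/def2-SVP in the gas phase, in electronic energy with zero-point energy, above the separated molecules. And the enthalpy? Here you find a 7.1 kcal/mol barrier at ωB97M-V/def2-TZVP//B3LYP-D3(BJ)/def2-SVP in the gas phase, in enthalpy, above the separated molecules.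

The free energy of activation is the difference in free energy between the transition state and the separated reactants at a stated temperature and standard state.

Treat every vibration as harmonic, and the step comes to a 20.9 kcal/mol barrier at ωB97M-V/def2-TZVP//B3LYP-D3(BJ)/def2-SVP in the gas phase, in free energy (harmonic, 1 atm), above the separated molecules. Seen as a shift, going from electronic energy to free energy (harmonic, 1 atm) at B3LYP-D3(BJ)/def2-SVP in the gas phase raises the barrier, counted from the separated molecules, by 14.7 kcal/mol.

What about the low modes? Handled after Grimme, they give a 21.6 kcal/mol barrier at ωB97M-V/def2-TZVP//B3LYP-D3(BJ)/def2-SVP in the gas phase, in free energy (low modes after Grimme, 1 atm), above the separated molecules.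

And the standard state? Switch it, and the harmonic treatment gives a 19.0 kcal/mol barrier at ωB97M-V/def2-TZVP//B3LYP-D3(BJ)/def2-SVP in the gas phase, in free energy (harmonic, 1 M), above the separated molecules. The Grimme treatment on that same state gives a 19.7 kcal/mol barrier at ωB97M-V/def2-TZVP//B3LYP-D3(BJ)/def2-SVP in the gas phase, in free energy (low modes after Grimme, 1 M), above the separated molecules.

Where does the step lead? Ring closure delivers a reaction energy of -36.5 kcal/mol at ωB97M-V/def2-TZVP//B3LYP-D3(BJ)/def2-SVP in the gas phase, in electronic energy, between the minima at the two ends of the path. The same path shows a reaction energy of -28.0 kcal/mol at B3LYP-D3(BJ)/def2-SVP in the gas phase, in electronic energy, between the minima at the two ends of the path.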